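The forecaster reasoned at first sight that both partners should be short of electrons, which would make them a poor match. The step on the page is `COC(=O)[C:3](C(C)=O)=[N+:5]=[N-:7].C[C:2]#[C:6]C(F)F>>COC(=O)[C@:3]1(C(C)=O)[N:5]=[N:7][C:2](C)=[C:6]1C(F)F`. As drawn, from left to right, this step is a 1,3-dipolar cycloaddition of a diazo compound to an alkyne. Partner A is `COC(=O)[C:3](=[N+:5]=[N-:7])C(C)=O`, which bears C3, N5 and N7, and partner B is `C[C:2]#[C:6]C(F)F`, which bears C2 and C6.

Start with what the drawing itself shows. C3 carries an ester group and an acetyl group, and it is doubly bonded to N5, which is joined in turn to N7. In the drawing N5 bears the formal positive charge and N7 the formal negative one. On the other molecule C2 and C6 share a triple bond, with a methyl group on C2 and a difluoromethyl group on C6. Two bonds form, C3-C6 and N7-C2, and a ring of five atoms closes. C3-N5 drops to a single bond. The link between C2 and C6 is drawn as a double bond in the product, and N5 and N7 are drawn doubly bonded on both sides.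

The forecaster reasoned that the two carbonyl groups on C3 would pull electron density away from that carbon and damp it as a nucleophile. The difluoromethyl group was thought to draw density out of the triple bond as well. A pairing of two such partners should give only weak orbital interaction in either direction. The forecaster expected a further cost from losing the triple bond and from pyramidalizing the doubly substituted diazo carbon. The forecaster concluded that the weak interaction and these costs would fix the height of the barrier above the complex.

The forecaster then turned to the geometry. The forecaster reasoned that the difluoromethyl group would make C6 the more electrophilic carbon of the triple bond, which is probably mistaken, as such a group usually makes the far carbon, here C2, the more electrophilic one. The forecaster judged that C3 would still be the softer and more nucleophilic end of the dipole compared with N7. The forecaster expected C3-C6 to be the more advanced bond, and it expected N7-C2 to lag. The forecaster assumed a product that would not be strongly exothermic. Along with the barrier, that should put the transition state at a central position on the path.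

Energies come first, and unless something else is named, barriers are counted from the complex of the two partners and given in electronic energy, in the gas phase, at ωB97M-V/def2-TZVP//B3LYP-D3(BJ)/def2-SVP. The climb comes out as a 29.3 kcal/mol barrier above the complex of the two partners, in electronic energy at ωB97M-V/def2-TZVP//B3LYP-D3(BJ)/def2-SVP in the gas phase. The blind forecast of 26.0 kcal/mol for the barrier in electronic energy above the complex of the two partners at ωB97M-V/def2-TZVP//B3LYP-D3(BJ)/def2-SVP in the gas phase was 3.3 kcal/mol too low. Over the whole step the calculation puts a reaction energy of -33.2 kcal/mol between the minima at the two ends of the path, in electronic energy at ωB97M-V/def2-TZVP//B3LYP-D3(BJ)/def2-SVP in the gas phase. At this level the step is more exothermic than the forecaster assumed.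

Now the geometry of the saddle point, where the optimised structure has a C3-C6 distance of 2.27 Å at the transition state. The forecast of 2.25 Å for C3-C6 was 0.02 Å too short, which counts as a hit. The other new bond stands at an N7-C2 distance of 2.12 Å. The forecast of 2.55 Å for N7-C2 was 0.43 Å too long. For scale, the closed ring has a C3-C6 distance of 1.50 Å at the product end of the path and an N7-C2 distance of 1.44 Å.

The orbitals of the two partners come next. Partner A has the HOMO of partner A at -7.2 eV at B3LYP-D3(BJ)/def2-SVP and the LUMO of partner A at -2.3 eV at B3LYP-D3(BJ)/def2-SVP. Partner B has the HOMO of partner B at -7.8 eV at B3LYP-D3(BJ)/def2-SVP and the LUMO of partner B at 0.2 eV at B3LYP-D3(BJ)/def2-SVP. Across the pair, the gap from the HOMO of partner B to the LUMO of partner A at B3LYP-D3(BJ)/def2-SVP, 5.5 eV, is smaller than the gap from the HOMO of partner A to the LUMO of partner B at B3LYP-D3(BJ)/def2-SVP, 7.5 eV.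

For the electrons in the bonds, charges are IAO charges and bond orders are Wiberg bond orders in the IAO basis, at B3LYP-D3(BJ)/def2-SVP. The two forming bonds show C3-C6 with a bond order of 0.29 at the transition state and N7-C2 with a bond order of 0.34. Among the bonds already in place, the same structure shows C3-N5 with a bond order of 1.19, C6-C2 with a bond order of 2.40 and N5-N7 with a bond order of 2.31. Partner A has given up 0.03 e of charge at the transition state, and partner B has taken up 0.03 e of charge at the transition state.

The last question is where this structure sits on the path. C3-C6 has made 29% of its change in bond order at the transition state, and N7-C2 has made 32% of its change in bond order. At the transition state, N7-C2 and C3-C6 are about equally far along. On average the two forming bonds stand at 30% of their change in bond order at the transition state. Along the path the bonds change in one stage. The blind forecast that the transition state would be central does not hold: the transition state is early.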